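A: Start with the drawn structure of the 4-bromophenyl member: `C[C:4](=[CH2:6])[O:5][CH2:1][C:3]#[C:8]c1ccc(Br)cc1>>C[C:4]([CH2:6][C:8](c1ccc(Br)cc1)=[C:3]=[CH2:1])=[O:5]`. The ring sits on C8, one end of the triple bond. C3 is the other end, and it carries the methylene carbon C1, which is bonded to O5.

B: And on the other side of O5?

A: There stands C4, which bears a methyl group and the methylene end C6. The reacting chain runs from C6 through C4, O5, C1 and C3 to C8.

B: Which bonds have to change?

A: C6-C8 forms and O5-C1 breaks. At the transition state the reacting atoms form a ring of six atoms. The drawn product is `[CH2:1]=[C:3]=[C:8]([CH2:6][C:4](C)=[O:5])c1ccc(Br)cc1`. C4-O5 rises to a double bond, C6-C4 drops to a single bond, C3-C8 drops from a triple to a double bond, and C1-C3 gains double-bond character.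

B: What do the other members put on C8?

A: The reactant `C=C(C)OCC#Cc1cccc([N+](=O)[O-])c1` carries a 3-nitrophenyl group, `C=C(C)OCC#Cc1ccc(C#N)cc1` a 4-cyanophenyl group and `C=C(C)OCC#CC[Si](C)(C)C` a (trimethylsilyl)methyl group. The rest of the chain is the same in all four.

B: So the variation sits directly on the carbon that receives the new bond. How do the groups sort?

A: Three members place a ring carbon straight on C8. Bromine and the cyano group stand para to that ring carbon, and the nitro group stands meta to it. In the fourth member a methylene carbon links C8 to silicon.

B: What would someone have forecast from the drawings alone?

A: The forecaster reasoned that C8 would take on some negative character during bond formation. It reasoned that an aryl group would delocalize that charge and conjugate with the emerging allene. The forecaster expected that the (trimethylsilyl)methyl group would offer neither kind of help and would give the highest barrier. The forecaster judged that a para cyano group would stabilize the charge most effectively through the ring, and that the 4-cyanophenyl member would come lowest. The forecaster thought that the meta nitro group would act mainly inductively, and that the 3-nitrophenyl member would come second. It thought that the weak influence of bromine would leave the 4-bromophenyl member third.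

B: Then what comes out for the barriers?

A: Energies need their setting: the setting, unless another is named: electronic energy, ωB97M-V/def2-TZVP//B3LYP-D3(BJ)/def2-SVP, the gas phase, with a barrier measured from the reactant at its lowest located minimum. The blind forecast that the barriers would rise in the order the 4-cyanophenyl member, the 3-nitrophenyl member, the 4-bromophenyl member and the (trimethylsilyl)methyl member stays open: the calculation does not settle it: in rising order of the barrier in electronic energy above the reactant at its lowest located minimum at ωB97M-V/def2-TZVP//B3LYP-D3(BJ)/def2-SVP in the gas phase: the 3-nitrophenyl member, 32.3 kcal/mol, and the (trimethylsilyl)methyl member, 32.5 kcal/mol, and the 4-cyanophenyl member, 32.7 kcal/mol, and the 4-bromophenyl member, 32.8 kcal/mol, about the same.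

B: How wide is the spread?

A: The four barriers span a range of 0.5 kcal/mol between the lowest and the highest value of the barrier in electronic energy above the reactant at its lowest located minimum at ωB97M-V/def2-TZVP//B3LYP-D3(BJ)/def2-SVP in the gas phase in the series.

B: Does the reaction energy vary from member to member?

A: In rising order of the reaction energy in electronic energy between the reactant and the product, each at its lowest located minimum at ωB97M-V/def2-TZVP//B3LYP-D3(BJ)/def2-SVP in the gas phase: the 3-nitrophenyl member, -23.8 kcal/mol, and the 4-bromophenyl member, -23.5 kcal/mol, and the 4-cyanophenyl member, -23.4 kcal/mol, about the same; the (trimethylsilyl)methyl member, -18.9 kcal/mol.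

B: What about the forming bond at the transition state?

A: In rising order of the length of C6-C8 at the transition state: the 3-nitrophenyl member, 2.10 Å; the 4-cyanophenyl member, 2.14 Å; the 4-bromophenyl member, 2.18 Å, and the (trimethylsilyl)methyl member, 2.20 Å, about the same.

B: And the breaking bond?

A: The optimised structures of the two cyano and nitro members have O5-C1 measuring 1.71 Å at the transition state of the 3-nitrophenyl member and O5-C1 measuring 1.74 Å at the transition state of the 4-cyanophenyl member. The other two members have O5-C1 measuring 1.79 Å at the transition state of the 4-bromophenyl member and O5-C1 measuring 1.82 Å at the transition state of the (trimethylsilyl)methyl member.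

B: Lengths are one measure. Can we put the bond changes on a common scale?

A: We can, with bond orders: the bond orders are of Wiberg's kind, in the IAO basis, at B3LYP-D3(BJ)/def2-SVP. Take the nitro member: C6-C8 has covered 41% of the way to its product bond order at the transition state of the 3-nitrophenyl member, and O5-C1 has covered 39% of the way to its product bond order. In the calculation, C6-C8 and O5-C1 are about equally far along at the transition state of the 3-nitrophenyl member, and the transition state of the 3-nitrophenyl member is early.

B: The cyano member?

A: There, C6-C8 has covered 39% of the way to its product bond order at the transition state of the 4-cyanophenyl member, and O5-C1 has covered 41% of the way to its product bond order. For this member, at the transition state of the 4-cyanophenyl member, O5-C1 and C6-C8 are about equally far along, and the transition state of the 4-cyanophenyl member is early.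

B: And the remaining two?

A: For the bromine member, C6-C8 has covered 36% of the way to its product bond order at the transition state of the 4-bromophenyl member, and O5-C1 has covered 45% of the way to its product bond order. Its position on the path is plain: the transition state of the 4-bromophenyl member is central. With silicon in the group, C6-C8 has covered 34% of the way to its product bond order at the transition state of the (trimethylsilyl)methyl member, and O5-C1 has covered 47% of the way to its product bond order. Here too the position can be stated: the transition state of the (trimethylsilyl)methyl member is central.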